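Start with what sits on the atoms that will react. In `Clc1cccc(/[CH:7]=[S+:8]/[O-:5])c1` the carbon C7 carries one hydrogen and a chlorophenyl ring and is double-bonded to S8, and S8 holds the oxygen O5. In `CS[C:4]#[C:3]C` the triple bond runs between C4, which carries the methylthio group, and C3, which carries a methyl group. The two ends of the alkyne carry different groups, so the sulfine can add to it in two ways.

On the methylthio-bearing carbon at oxygen path, C7-C3 and O5-C4 form, giving `CS[C:4]1=[C:3](C)[C@H:7](c2cccc(Cl)c2)[S:8][O:5]1`. There the methyl-bearing C3 is bonded to C7, and C4 holds both the methylthio group and the ring oxygen O5. On the methylthio-bearing carbon at carbon path, C7-C4 and O5-C3 form, giving `CS[C:4]1=[C:3](C)[O:5][S:8][C@@H:7]1c1cccc(Cl)c1`. There C4 holds the methylthio group and is bonded to C7, and the methyl-bearing C3 holds O5. On both paths C7-S8 drops to a single bond and C3-C4 drops to a double bond. Each product as drawn has a five-membered ring of three carbons, one sulfur and one oxygen.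

The forecaster reasoned that the sulfur lone pair of the methylthio group should push density onto C3. It reasoned that C7 should be the electrophilic end of the sulfine and O5 the nucleophilic end. The forecaster expected that C3 would join C7 and that O5 would close onto C4. The forecaster thought that C7-C3 could run ahead, leaving positive charge on C4 where the methylthio group could help. On the rival path the forecaster expected the positive charge to develop on C3, with only a methyl group to help. The forecaster argued that the aryl group and the methylthio group would also get in each other's way on that path. The forecaster expected that the methylthio-bearing carbon at oxygen path would have the lower barrier.

The level is ωB97M-V/def2-TZVP//B3LYP-D3(BJ)/def2-SVP in the gas phase and the energies are given in electronic energy, unless something else is named; a barrier is counted from the separated molecules. The blind forecast that the methylthio-bearing carbon at oxygen path would have the lower barrier does not hold: the barrier in electronic energy above the separated molecules at ωB97M-V/def2-TZVP//B3LYP-D3(BJ)/def2-SVP in the gas phase on the methylthio-bearing carbon at carbon path, 16.5 kcal/mol, and that on the methylthio-bearing carbon at oxygen path, 17.5 kcal/mol, are about the same.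

Set side by side, the barrier in electronic energy above the separated molecules at ωB97M-V/def2-TZVP//B3LYP-D3(BJ)/def2-SVP in the gas phase of the methylthio-bearing carbon at oxygen path and that of the methylthio-bearing carbon at carbon path lie 1.0 kcal/mol apart, which counts as about the same. The methylthio-bearing carbon at carbon path and the methylthio-bearing carbon at oxygen path lie too close to name a winner.

Now to the saddle points and the bonds being made there. Charges are IAO charges and bond orders are Wiberg bond orders in the IAO basis, at B3LYP-D3(BJ)/def2-SVP. The transition state is early in both paths. The new bonds can be followed one path at a time. C7-C3 has covered 45% of the way to its product bond order at the transition state of the methylthio-bearing carbon at oxygen path, and O5-C4 has covered 16% of the way to its product bond order. C7-C3 is further along than O5-C4 at the transition state of the methylthio-bearing carbon at oxygen path. For the other pair, C7-C4 has covered 31% of the way to its product bond order at the transition state of the methylthio-bearing carbon at carbon path, and O5-C3 has covered 26% of the way to its product bond order.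

The atoms that come from the sulfine are the next thing to look at. The charge on C7 at the transition state of the methylthio-bearing carbon at carbon path, -0.27 e, and that at the transition state of the methylthio-bearing carbon at oxygen path, -0.27 e, are about the same. At the oxygen end, the charge on O5 at the transition state of the methylthio-bearing carbon at oxygen path, -0.78 e, is more negative than that at the transition state of the methylthio-bearing carbon at carbon path, -0.71 e. The alkyne carbons carry -0.19 e on C4 at the transition state of the methylthio-bearing carbon at oxygen path and -0.04 e on C3. The same two carbons carry -0.27 e on C4 at the transition state of the methylthio-bearing carbon at carbon path and 0.03 e on C3.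

The two ring products can be compared as well. The reaction energy in electronic energy between the separate, relaxed molecules of the two sides at ωB97M-V/def2-TZVP//B3LYP-D3(BJ)/def2-SVP in the gas phase on the methylthio-bearing carbon at oxygen path, -52.3 kcal/mol, is higher than that on the methylthio-bearing carbon at carbon path, -55.7 kcal/mol. A second set of barrier numbers is on hand. The barrier in electronic energy above the separated molecules at B3LYP-D3(BJ)/def2-SVP in the gas phase on the methylthio-bearing carbon at carbon path, 7.0 kcal/mol, and that on the methylthio-bearing carbon at oxygen path, 6.1 kcal/mol, are about the same.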